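The bonds that this step has to make and break carry the labels of its reaction: `[NH:8]=[CH2:4].[H]/N=[CH:5]/[CH:7](C=C)[NH2:2]>>[H]/[N:2]=[CH:7]/C=C.[H]/N=[CH:5]/[CH2:4][NH2:8]`. Steps of two public data sets, computed anew, with the same pattern of forming, breaking and order-changing bonds between the same elements make up its class.

What meets here? One partner is methanimine, `[CH2:4]=[NH:8]`. Its C4 carries two hydrogens and a double bond to N8, and N8 carries one hydrogen.

What does the other partner hold at its reacting atoms? In `[H]/N=[CH:5]/[CH:7]([NH2:2])C=C`, C5 is an imine carbon: it has one hydrogen, a double bond to a nitrogen that bears one hydrogen, and a single bond to C7. C7 carries one hydrogen, a vinyl group and the amino nitrogen N2. N2 carries H2 and another hydrogen.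

Which bonds are made and which are broken? Two bonds form and two break. C5-C7 breaks and C4-C5 forms, and C5 thereby changes its carbon partner. H2-N2 breaks and N8-H2 forms, and H2 thereby changes its nitrogen partner.

What becomes of the two carbon-nitrogen bonds? C7-N2 rises to a double bond. C4-N8 drops to a single bond.

How are the reacting atoms linked at the saddle point? They form a ring of six atoms, in the order N8, H2, N2, C7, C5, C4.

What comes out? Two molecules separate. In `[H]/[N:2]=[CH:7]/C=C` the new bond is the double bond C7-N2, and N2 now bears one hydrogen. In `[H]/N=[CH:5]/[CH2:4][NH2:8]` the new bonds are C4-C5 and N8-H2: C4 is now a methylene carbon between C5 and N8, and N8 bears the former H2 and another hydrogen.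

On geometries from B3LYP-D3(BJ)/def2-SVP throughout: electronic energies in the gas phase, with barriers from the separated molecules.

55.6 kcal/mol at M06-2X/def2-TZVP, 58.1 kcal/mol at ωB97M-V/def2-TZVP: this step's barrier moves by +2.5 kcal/mol between the two. The class's own record, 88 steps computed alike: a median move of +1.9 kcal/mol, eight of ten from +0.4 kcal/mol to +2.6 kcal/mol: this step lies inside that span. In eight of ten or more of these steps the class's median, added to the barrier at M06-2X/def2-TZVP, gave the barrier at ωB97M-V/def2-TZVP to within 1.5 kcal/mol: on a next step of the class computed alike allow for that much. For this step the sum is 57.5 kcal/mol and the barrier at ωB97M-V/def2-TZVP 58.1 kcal/mol: 0.6 kcal/mol apart, within the allowance; with nothing added the two barriers lie 2.5 kcal/mol apart; this step is itself among the 88 steps counted.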